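Start with what sits on the reacting atoms in `Fc1cc(F)cc([N+:8]#[C-:3])c1.CO[c:1]1[n:6][n:11][c:2](OC)[n:7][n:5]1>>CO[C@@:1]12/[C:3](=[N:8]\c3cc(F)cc(F)c3)[C@@:2](OC)([N:11]=[N:6]1)[N:7]=[N:5]2`. In the ring partner `CO[c:1]1[n:6][n:11][c:2](OC)[n:7][n:5]1`, C1 and C2 stand opposite each other in a six-membered ring. Each bears a methoxy group, and each has two ring nitrogens as neighbours: N5 and N6 on C1, N7 and N11 on C2. The nitrogens are paired, N6 bonded to N11 and N5 bonded to N7. In the other partner `[C-:3]#[N+:8]c1cc(F)cc(F)c1`, C3 is a terminal carbon with a formal negative charge and one neighbour, N8. That nitrogen is formally positive and carries a phenyl ring with a fluorine on each of the two meta positions.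

As drawn, from left to right, this step is a [4+1] cycloaddition of an isocyanide to a 1,2,4,5-tetrazine.

C3-C1 and C3-C2 are the two new bonds, which makes C3 a bridge between the two methoxy-bearing carbons. C1-N5, C1-N6, N7-C2 and C2-N11 each drop to a single bond. N5-N7 and N11-N6 each rise to a double bond. C3-N8 is drawn triple on the left and double on the right, and N8 keeps its fluorinated ring. In `CO[C@]12N=N[C@](OC)(N=N1)C2=Nc1cc(F)cc(F)c1`, C1 and C2 are bridgeheads joined by three bridges: C3, the N6 and N11 pair, and the N5 and N7 pair.

The saddle point of this step and the minima on both sides were optimised at B3LYP-D3(BJ)/def2-SVP. Every other level here is a single point on those geometries. How high is the barrier at the geometry's own level? What is the reaction energy? And how far do both numbers differ from level to level?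

The setting, unless another is named: electronic energy, B3LYP-D3(BJ)/def2-SVP, the gas phase, with a barrier measured from the separated molecules. The step comes out with a barrier of 17.9 kcal/mol at B3LYP-D3(BJ)/def2-SVP in the gas phase, in electronic energy, above the separated molecules. For its two ends the calculation has a reaction energy of 2.9 kcal/mol at B3LYP-D3(BJ)/def2-SVP in the gas phase, in electronic energy, between the separate, relaxed molecules of the two sides.

Now the single points, beginning with B3LYP/def2-SVP, the same functional and basis set with the dispersion term left off. Its saddle point carries a barrier of 23.5 kcal/mol at B3LYP/def2-SVP//B3LYP-D3(BJ)/def2-SVP in the gas phase, in electronic energy, above the separated molecules. Its two ends give a reaction energy of 10.2 kcal/mol at B3LYP/def2-SVP//B3LYP-D3(BJ)/def2-SVP in the gas phase, in electronic energy, between the separate, relaxed molecules of the two sides. At B3LYP-D3(BJ)/def2-SVP, in electronic energy, the D3(BJ) dispersion term lowers the barrier, counted from the separated molecules, by 5.6 kcal/mol.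

Next comes M06-2X/6-311+G(d,p), with a different functional and a different basis set. For this single point I write down a barrier of 20.2 kcal/mol at M06-2X/6-311+G(d,p)//B3LYP-D3(BJ)/def2-SVP in the gas phase, in electronic energy, above the separated molecules. Beside it goes a reaction energy of 2.6 kcal/mol at M06-2X/6-311+G(d,p)//B3LYP-D3(BJ)/def2-SVP in the gas phase, in electronic energy, between the separate, relaxed molecules of the two sides. Going from B3LYP-D3(BJ)/def2-SVP to M06-2X/6-311+G(d,p)//B3LYP-D3(BJ)/def2-SVP, in electronic energy in the gas phase, raises the barrier, counted from the separated molecules, by 2.3 kcal/mol.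

Same functional, other basis set: M06-2X/def2-TZVP. The saddle point now carries a barrier of 22.4 kcal/mol at M06-2X/def2-TZVP//B3LYP-D3(BJ)/def2-SVP in the gas phase, in electronic energy, above the separated molecules. The two ends give a reaction energy of 6.3 kcal/mol at M06-2X/def2-TZVP//B3LYP-D3(BJ)/def2-SVP in the gas phase, in electronic energy, between the separate, relaxed molecules of the two sides. Going from B3LYP-D3(BJ)/def2-SVP to M06-2X/def2-TZVP//B3LYP-D3(BJ)/def2-SVP, in electronic energy in the gas phase, raises the barrier, counted from the separated molecules, by 4.5 kcal/mol.

Then another functional on that basis set: ωB97M-V/def2-TZVP. The entry for the saddle point is a barrier of 21.8 kcal/mol at ωB97M-V/def2-TZVP//B3LYP-D3(BJ)/def2-SVP in the gas phase, in electronic energy, above the separated molecules. The entry for the two ends is a reaction energy of 1.5 kcal/mol at ωB97M-V/def2-TZVP//B3LYP-D3(BJ)/def2-SVP in the gas phase, in electronic energy, between the separate, relaxed molecules of the two sides. Going from B3LYP-D3(BJ)/def2-SVP to ωB97M-V/def2-TZVP//B3LYP-D3(BJ)/def2-SVP, in electronic energy in the gas phase, raises the barrier, counted from the separated molecules, by 3.9 kcal/mol.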